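What happens in `CC/[N:3]=[C:8](\C)[CH-:9][N+:2]#[C:1]C(OC)OC>>CC[n:3]1[c:8](C)[cH:9][n:2][c:1]1C(OC)OC`, and how high is its barrier?

As drawn, from left to right, this step is a ring closure of a C-imidoyl nitrile ylide to an imidazole.

One bond has to be made, C1-N3, and no bond has to be broken outright. In a Kekulé drawing of the product, C1-N2, a triple bond in the reactant, drops to a double bond, C8-N3 drops to a single bond, and C9-C8 rises to a double bond. Read the reactant as the open chain N3, C8, C9, N2, C1. N3 carries an ethyl group and is double-bonded to C8, which carries a methyl group. C8 is joined to C9, a carbon with one hydrogen and a formal negative charge. C9 is joined to N2, which has a formal positive charge and the triple bond to C1. C1 carries a dimethoxymethyl group, a carbon with two methoxy groups. The two ends of the chain, N3 and C1, are the atoms that meet. The new bond closes a five-membered ring, the product has no formal charges, and N3 is now bonded to C1, C8 and its ethyl group.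

Electronic energies in the gas phase, barriers from the reactant at its lowest located minimum; both levels on geometries from B3LYP-D3(BJ)/def2-SVP. This step's barrier is 3.8 kcal/mol at M06-2X/def2-TZVP and 2.5 kcal/mol at ωB97M-V/def2-TZVP: it moves by -1.3 kcal/mol. In its class 77 steps are computed alike, median move -1.3 kcal/mol; eight of ten are found in the span from -1.8 kcal/mol to +0.8 kcal/mol: this step lies inside that span. The allowance is larger than the size of the class's median move, -1.3 kcal/mol, and carries more weight; the class's median added to the barrier at M06-2X/def2-TZVP estimates the barrier at ωB97M-V/def2-TZVP for a next step computed alike, 2.1 kcal/mol being the allowance: eight of ten or more of the steps counted came within the allowance. By themselves this step's two barriers differ by 1.3 kcal/mol; adding the median gives 2.5 kcal/mol and leaves 0.0 kcal/mol: within the allowance. This step does not belong to the 77 steps counted.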